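In `C[S@:1](=O)[O:6][CH2:3][C:7](c1ccc(Br)cc1)=[CH2:8]>>C[S@@:1](=O)([CH2:8][C:7](c1ccc(Br)cc1)=[CH2:3])=[O:6]`, C8-S1 forms and C3-O6 breaks. As drawn, from left to right, this step is a [2,3] rearrangement of an allyl sulfinate to an allyl sulfone. On the left stands `[CH2:8]=[C:7]([CH2:3][O:6][S@:1](C)=O)c1ccc(Br)cc1`. Its sulfur, S1, carries a methyl group, a doubly bonded oxygen and the singly bonded O6, three groups in all as drawn. O6 links S1 to the methylene carbon C3, and C3 is joined to C7. C7 bears a phenyl ring with bromine in the para position and a double bond to the methylene end C8. On the right stands `[CH2:3]=[C:7]([CH2:8][S:1](C)(=O)=[O:6])c1ccc(Br)cc1`. Its sulfur has four groups as drawn: the methyl group, two doubly bonded oxygens and the methylene carbon C8. O6-S1 rises to a double bond. C8-C7 drops to a single bond, and C7-C3 rises to a double bond, with C3 now the methylene end of the alkene. The three carbons C3, C7 and C8 make up the allyl unit, with oxygen on C3 on the left and sulfur on C8 on the right. On the right, O6 has S1 as its one neighbour, and C8 stands between S1 and C7, the carbon that bears the bromophenyl ring. Reaction energies are differences between the reactant and the product, each at its lowest located minimum; all energies are electronic energies in the gas phase; both levels are run on one set of geometries, from B3LYP-D3(BJ)/def2-SVP. At M06-2X/def2-TZVP this step's reaction energy is -8.8 kcal/mol; at ωB97M-V/def2-TZVP it is -11.1 kcal/mol: a shift of -2.3 kcal/mol. Over 97 counted steps of this class, the median shift is -2.1 kcal/mol and eight of ten fall between -2.4 kcal/mol and -1.8 kcal/mol; this step is among those counted and lies inside that span. As to a further step of the class, take 2.1 kcal/mol off the value at M06-2X/def2-TZVP, and the result estimates that step's reaction energy at ωB97M-V/def2-TZVP, with a margin of 0.3 kcal/mol, that span's farthest reach from its median; the margin tells how well the one level can stand in for the other in this class, not how accurate either is. For this step the rule yields -8.8 kcal/mol less 2.1 kcal/mol, that is -10.9 kcal/mol, where ωB97M-V/def2-TZVP gives -11.1 kcal/mol, a gap of 0.2 kcal/mol, inside the margin.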